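`O=[C:5]=[CH:7]Br.CC(C)(C)OC[CH:3]=[O:1]`

The new bonds C7-C3 and C5-O1, and the double bonds C7-C5 and C3-O1, each of which drops to a single bond, are all marked in `O=[C:5]=[CH:7]Br.CC(C)(C)OC[CH:3]=[O:1]>>CC(C)(C)OC[C@@H:3]1[C@H:7](Br)[C:5](=O)[O:1]1`. As drawn, from left to right, this step is a [2+2] cycloaddition of a ketene with a carbonyl compound to a beta-lactone.

The left-hand molecule is bromoketene. Its C5 carries two double bonds, one to its own oxygen and one to C7, and bears no hydrogen. C7 bears one hydrogen and the bromine. The right-hand molecule is an aldehyde, tert-butoxyacetaldehyde. Its C3 is double-bonded to O1 and bears one hydrogen and a methylene group. That methylene group is joined through an ether oxygen to a tert-butyl group. None of these side-chain atoms carries a label, and none of their bonds changes in the drawing.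

C7-C3 forms between the bromine-bearing carbon of the ketene and the carbonyl carbon of the aldehyde. C5-O1 forms between the middle carbon of the ketene and the aldehyde oxygen. C7-C5 drops to a single bond. C3-O1 drops to a single bond. Each of these two pairs of atoms stays joined, so no bond breaks outright, no atom leaves, and both molecules end up whole in one product.

That product holds a new four-membered ring of C3, C7, C5 and O1. C3 now bears its hydrogen and the tert-butoxymethyl side chain, C7 its hydrogen and the bromine, and C5 its own oxygen as the one remaining double bond. The drawing gives C3 and C7 each a defined configuration.

Both barriers count from the separated molecules, at B3LYP-D3(BJ)/def2-SVP in the gas phase, with geometries and harmonic frequencies of that level; in this class two molecules meet at the saddle point. The energy that vibrations keep at absolute zero, the zero-point energy, differs between starting point and saddle point: that difference is added. This reaction's barrier: 13.6 kcal/mol in electronic energy, 15.0 kcal/mol with zero-point energy; the correction is +1.4 kcal/mol. In the 380 reactions counted for this class the median correction is +1.6 kcal/mol, four in five from +1.2 kcal/mol to +1.9 kcal/mol. For a further reaction of the class: its electronic barrier plus 1.6 kcal/mol, margin 0.4 kcal/mol: enough in at least four of five counted reactions. This reaction's own sum, 15.2 kcal/mol, misses the computed 15.0 kcal/mol by 0.2 kcal/mol: inside the margin.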